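Let us start with the groups on the reacting atoms, as drawn for the methoxy member: `C[N+:6](=[CH2:8])[N-:9]C(=O)C(F)(F)F.CO/[CH:5]=[CH:4]/C>>CO[C@H:5]1[N:9](C(=O)C(F)(F)F)[N:6](C)[CH2:8][C@@H:4]1C`. The dipole is `[CH2:8]=[N+:6](C)[N-:9]C(=O)C(F)(F)F`, the same in both members. N9 carries the trifluoroacetyl group, N6 in the middle carries a methyl group, and C8 is a bare methylene end. The alkene here is `C/[CH:4]=[CH:5]/OC`, and the methyl member has `C/[CH:4]=[CH:5]/C` in its place. Both alkenes are drawn trans, and C4 bears a methyl group in each. The one change is the group on C5, methoxy or methyl, and it stands directly on an atom that gains a bond.

Two bonds form, C8-C4 and N9-C5. C8-N6 drops to a single bond, and C4-C5 drops to a single bond. The product `CO[C@@H]1[C@@H](C)CN(C)N1C(=O)C(F)(F)F` holds a five-membered ring.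

What did the forecaster make of these structures? The forecaster reasoned that the trifluoroacetyl group would pull electron density out of the dipole. It reasoned that the alkene would donate electrons into C8. In the forecaster's view both carbons of the methyl alkene would be about equally nucleophilic. The forecaster argued that the oxygen lone pair would push electron density onto C4. It expected the oxygen on C5 to support the positive charge building there. The forecaster concluded that the methoxy member would have the lower barrier. It also guessed a size for the gap.

The level is ωB97M-V/def2-TZVP//B3LYP-D3(BJ)/def2-SVP in the gas phase, the energies are given in electronic energy and a barrier is counted from the separated molecules, unless something else is named. The blind forecast that the methoxy member would have the lower barrier holds: the barrier in electronic energy above the separated molecules at ωB97M-V/def2-TZVP//B3LYP-D3(BJ)/def2-SVP in the gas phase for the methoxy member, 4.4 kcal/mol, is lower than that for the methyl member, 11.0 kcal/mol. As for the margin, the blind forecast of 4.0 kcal/mol for the gap by which the methoxy member would lie below the other, both barriers taken in electronic energy above the separated molecules at ωB97M-V/def2-TZVP//B3LYP-D3(BJ)/def2-SVP in the gas phase, came out 2.6 kcal/mol too small. The barrier in electronic energy above the separated molecules at ωB97M-V/def2-TZVP//B3LYP-D3(BJ)/def2-SVP in the gas phase of the methoxy member lies 6.6 kcal/mol below that of the methyl member.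

Now we go to the two transition states. By bond order is meant the Wiberg bond order in the IAO basis, by charge the IAO charge, at B3LYP-D3(BJ)/def2-SVP. The group that we changed sits on C5. The bond to ask about now is N9-C5. N9-C5 at the transition state of the methoxy member, 2.62 Å, is longer than that bond at the transition state of the methyl member, 2.46 Å. At the methylene end of the dipole we look at the other forming bond, C8-C4. C8-C4 at the transition state of the methyl member, 2.04 Å, is longer than that bond at the transition state of the methoxy member, 2.00 Å.

Now we take each member on its own. At the transition state of the methoxy member, C8-C4 is further along than N9-C5, and at the transition state of the methyl member, C8-C4 is further along than N9-C5. The transition state is early in both members.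

Let us write the charges on the board, beginning with the atom that carries the group. The charge on C5 at the transition state of the methoxy member, 0.12 e, is more positive than that at the transition state of the methyl member, -0.07 e. Its new partner comes next. The charge on N9 at the transition state of the methoxy member, -0.36 e, is more negative than that at the transition state of the methyl member, -0.32 e. Then we read the methylene end of the dipole. The charge on C8 at the transition state of the methyl member, -0.16 e, and that at the transition state of the methoxy member, -0.15 e, are about the same.

The step ends at the ring. The reaction energy in electronic energy between the separate, relaxed molecules of the two sides at ωB97M-V/def2-TZVP//B3LYP-D3(BJ)/def2-SVP in the gas phase for the methyl member, -47.8 kcal/mol, is higher than that for the methoxy member, -49.3 kcal/mol. One more pair of barriers belongs on the board. The barrier in electronic energy above the separated molecules at B3LYP-D3(BJ)/def2-SVP in the gas phase for the methyl member, 5.0 kcal/mol, is higher than that for the methoxy member, -2.4 kcal/mol.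

Which distance at the transition state goes with the barrier in this pair?

In this pair the lower barrier in electronic energy above the separated molecules at ωB97M-V/def2-TZVP//B3LYP-D3(BJ)/def2-SVP in the gas phase goes with the longer N9-C5 distance at the transition state.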